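How do the atoms of this amine oxide rearrange when it comes apart, and what barrier does the step have?

Look at what sits around the reacting atoms in `CN(C)C(=O)[C@@H:8]([CH3:6])[N+:3](C)(C)[O-:7]>>CN(C)C(=O)[CH:8]=[CH2:6].C[N:3](C)[OH:7]`. As drawn, from left to right, this step is a Cope elimination.

Start at C8. In the reactant this carbon is a stereocentre and carries four different partners: one hydrogen, the carbonyl carbon of a dimethylamide group, the methyl carbon C6 and the nitrogen N3. N3 bears two methyl groups besides C8, and its fourth bond goes to the oxygen O7. As drawn, N3 has a formal positive charge and O7 a formal negative charge, and the molecule as a whole is neutral. Next to C8 stands C6, a plain methyl group, and one of its three hydrogens is called H6 here. H6 is bonded to C6, O7 is bonded to N3, and C6 and N3 are both bonded to C8.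

Now the bonds, as the two sides of the reaction give them. H6-O7 forms. H6-C6 breaks, and C8-N3 breaks. C6-C8 rises to a double bond. The dimethylamide group keeps all its own bonds, and one molecule gives two. The carbon product has its new double bond between C6 and C8: C6 is now a methylene end, and C8 bears its hydrogen and the dimethylamide group. In the other product, N3 is neutral and carries its two methyl groups and a hydroxyl group, whose oxygen O7 now bears the former H6.

Electronic energies in the gas phase, barriers from the reactant at its lowest located minimum; both levels on geometries from B3LYP-D3(BJ)/def2-SVP. The barrier of this step: 17.4 kcal/mol at B3LYP/def2-SVP; 17.5 kcal/mol at B3LYP-D3(BJ)/def2-SVP; the move, +0.1 kcal/mol. For that change the class's median is +0.6 kcal/mol over 58 steps computed alike; eight of ten lie between -0.2 kcal/mol and +1.3 kcal/mol; this step lies inside that span. For a next step of this class computed alike: add the class's median to the barrier at B3LYP/def2-SVP and allow for 0.8 kcal/mol: in eight of ten or more of these steps the sum lay that near the barrier at B3LYP-D3(BJ)/def2-SVP. This step's own sum, 18.0 kcal/mol, misses its barrier at B3LYP-D3(BJ)/def2-SVP by 0.5 kcal/mol: within the allowance; taken as it is, the barrier at B3LYP/def2-SVP misses that at B3LYP-D3(BJ)/def2-SVP by 0.1 kcal/mol; this step is one of the 58 steps counted. B3LYP-D3(BJ)/def2-SVP puts this step's barrier too low: on the same geometries ωB97M-V/def2-TZVP gives 28.6 kcal/mol.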